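The forecaster thought of a poor match on first sight of this drawing, `COC(=O)C[N:8]=[N+:9]=[N-:7].C[C:6](C)=[CH2:4]>>COC(=O)C[N:8]1[N:9]=[N:7][C:6](C)(C)[CH2:4]1`. I read the drawing for myself before anything else. The step drawn here, read from left to right, is a 1,3-dipolar cycloaddition of an azide to an alkene. Partner A is `COC(=O)C[N:8]=[N+:9]=[N-:7]`, which bears N7, N8 and N9, and partner B is `[CH2:4]=[C:6](C)C`, which bears C4 and C6.

I fix the atoms now. N8 carries the methylene with the ester group. N9 is the middle nitrogen. N7 is the terminal nitrogen. C4 is the methylene end of the double bond, and C6 carries the two methyl groups. Two bonds form: N8-C4 and N7-C6. C4-C6 drops to a single bond. N8-N9 drops to a single bond too. The product ring holds N8, N9, N7, C6 and C4, five atoms in all. The two methyl groups end up on C6, beside N7. The ester side chain stays on N8. That settles the connectivity, and I move on.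

Next I retrace the forecaster's reasoning. The forecaster reasoned that azides were poor dipoles toward simple alkenes. It expected a large frontier orbital gap in both directions. It reasoned that the ester group should lower the azide orbitals only modestly. It expected the two methyl groups to raise the filled orbital of the alkene only a little. The forecaster concluded that the step should need heating.

Then it turned to the geometry. The forecaster expected the two forming bonds to be unequal. It reasoned that the two methyl groups should stand in the way of N7 at C6. It thought those same methyl groups should support a partial positive charge at C6. It expected N8-C4 to be the more advanced bond and N7-C6 to be longer and lagging. On position, the forecaster assumed that bond formation should stand roughly midway along the path. It reasoned that the step should be close to thermoneutral or mildly exergonic. The forecaster concluded that the transition state should be central.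

I turn to the calculation now, and I need an energy scale. Energies are given in free energy (harmonic, 1 atm) at ωB97M-V/def2-TZVP//B3LYP-D3(BJ)/def2-SVP in the gas phase and a barrier is counted from the complex of the two partners, unless something else is named.

I start with the cost of bending the two partners and the return they get from each other. The 22.3 kcal/mol of electronic energy to distort partner A, the 7.5 kcal/mol of electronic energy to distort partner B and the electronic interaction energy of -15.6 kcal/mol between them add up to the barrier of 14.2 kcal/mol in electronic energy above the separated molecules at B3LYP-D3(BJ)/def2-SVP in the gas phase.

That is one account of the climb. Now I want the climb that counts here. The calculation arrives at a barrier that comes to 27.9 kcal/mol in free energy (harmonic, 1 atm) above the complex of the two partners at ωB97M-V/def2-TZVP//B3LYP-D3(BJ)/def2-SVP in the gas phase. The blind forecast of 26.0 kcal/mol for the barrier in free energy (harmonic, 1 atm) above the complex of the two partners at ωB97M-V/def2-TZVP//B3LYP-D3(BJ)/def2-SVP in the gas phase was 1.9 kcal/mol too low, which counts as a hit.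

Geometry is my next stop. The optimised structure has N8-C4 measuring 2.17 Å at the transition state. The forecast of 2.10 Å for N8-C4 was 0.07 Å too short, which counts as a hit.

I take the other new bond in the same way. Here the calculation shows N7-C6 measuring 2.18 Å. The forecast of 2.35 Å for N7-C6 was 0.17 Å too long.

For scale, I look at the finished ring. It has N8-C4 measuring 1.46 Å at the product end of the path, along with N7-C6 measuring 1.50 Å.

Then the shape of the path. Along the path the bonds change in one stage.

Lengths alone leave me short of an answer on position, so I need bond orders. The charges are IAO charges and the bond orders are of Wiberg's kind, in the IAO basis, at B3LYP-D3(BJ)/def2-SVP. The new bonds stand at an N8-C4 bond order of 0.32 at the transition state and an N7-C6 bond order of 0.32. The bonds of the two partners stand at an N8-N9 bond order of 1.41, a C4-C6 bond order of 1.54 and an N9-N7 bond order of 2.11.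

How far along is that? N8-C4 has made 33% of its change in bond order, and N7-C6 has made 34% of its change in bond order. On average the two forming bonds stand at 33% of their change in bond order.

One question remains, the position of the saddle point. The blind forecast that the transition state would be central does not hold: this is an early transition state.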